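In the five-membered ring of the reactant `COC(=O)[C:10]1=[C:3](C(=O)C(F)(F)F)[N:6](C)[C:8](=[O:5])[C:2]1=[O:1]`, a methyl group sits on N6, a trifluoroacetyl group on C3 and a methyl ester group on C10. The step as a whole is drawn as `COC(=O)[C:10]1=[C:3](C(=O)C(F)(F)F)[N:6](C)[C:8](=[O:5])[C:2]1=[O:1]>>COC(=O)[C:10](/[C:3](C(=O)C(F)(F)F)=[N:6]/C)=[C:2]=[O:1].[C-:8]#[O+:5]`. The step drawn here, read from left to right, is a loss of carbon monoxide from a pyrrole-2,3-dione to an imidoylketene. The ring runs from N6 through C8, C2, C10 and C3 back to N6. C8 is an amide carbonyl carbon, bonded to N6 and doubly bonded to O5. C2 is a ketone carbonyl carbon, doubly bonded to O1 and bonded directly to C8. C10 and C3 share the carbon-carbon double bond of the ring. One reactant gives two neutral products. Two bonds break, N6-C8 and C8-C2, and both of them end at C8. No new bond forms between separate atoms; the remaining changes lie in bonds already present. C8 departs with O5 as carbon monoxide, `[C-:8]#[O+:5]`, drawn with a triple bond, a formal negative charge on C8 and a formal positive charge on O5. The ring is open in the other product, `C/[N:6]=[C:3](\C(=O)C(F)(F)F)[C:10](=[C:2]=[O:1])C(=O)OC`. There N6 has two neighbours where the reactant gave it three, and N6-C3 rises to a double bond. C10-C3 drops to a single bond. C2 has two neighbours as well, C10 and O1, and C2-C10 rises to a double bond. C10, C2 and O1 make up the ketene unit. All barriers rest on electronic energies from B3LYP-D3(BJ)/def2-SVP; a barrier is counted from the reactant at its lowest located minimum; the geometries are those optimised in the gas phase, and a solvent model enters by single-point energies on them. The barrier of this step is 44.4 kcal/mol in a conductor-like polarizable continuum model of acetonitrile, 46.6 kcal/mol in the SMD (solvation model based on density) continuum model of acetonitrile: the change of model shifts the barrier by +2.2 kcal/mol. With 245 steps of this class counted, the shift of the barrier has +1.6 kcal/mol as its median and +1.3 kcal/mol to +1.9 kcal/mol as the span of eight in ten; this step is one of the counted; it lies above that span. For a further step that belongs to this class, add 1.6 kcal/mol to its barrier in the conductor-like model of acetonitrile to estimate the one in the SMD model of acetonitrile; the margin that goes with the estimate is 0.3 kcal/mol, the farthest that the span runs from its median; the margin tells how well the one model's barrier can stand in for the other's, nothing on either model's accuracy. Worked through for this step, 44.4 kcal/mol plus 1.6 kcal/mol equals 46.0 kcal/mol, beside 46.6 kcal/mol computed in the SMD model of acetonitrile, a distance of 0.6 kcal/mol, outside the margin; without the 1.6 kcal/mol of the rule the gap is 2.2 kcal/mol.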